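I begin with the groups beside each moving bond. The first drawing is this: `O=C1N[CH2:1][c:5]2c(nc(NN3CCOCC3)[n:9][c:3]2-[c:2]2[cH:7]ccc[c:8]2[Cl:6])N1c1c(Cl)cccc1Cl`. I see a chlorophenyl ring attached to a pyrimidine ring, and that pyrimidine is fused to a cyclic urea. A dichlorophenyl ring sits on the urea nitrogen. A morpholine hangs from an amino group on the far side of the pyrimidine. I set those aside for now and read the neighbours. Around C2-C3 of compound P, C7 bears a hydrogen, C8 bears a chlorine, N9 is bare and C5 belongs to a fused ring.

The second drawing is this: `CCCN(CC1CC1)c1cc(C)[nH:17][c:16]2[c:14](-[c:15]3[cH:10]cc(Cl)c[c:13]3[Cl:18])[n:11]nc1-2`. Here a dichlorophenyl ring sits on a pyrazole ring, and that pyrazole is fused to a ring holding the nitrogen that bears H17. That fused ring also carries a methyl group and an amine. The amine holds a propyl chain and a cyclopropylmethyl group. I read the neighbours again. Around C15-C14 of compound Q, C16 belongs to a fused ring, N11 is bare, C13 bears a chlorine and C10 bears a hydrogen.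

Now I compare. Each moving bond joins a phenyl ring to a nitrogen-containing aromatic ring. Each phenyl ring offers a chlorine on its flank and a hydrogen on the opposite flank. The partner rings differ. C3 sits in a pyrimidine, while C14 sits in a pyrazole. N9 is bonded to a ring carbon, while N11 is bonded to a ring nitrogen. H1 sits on a ring carbon bonded to C5, while H17 sits on a ring nitrogen bonded to C16.

Each shows the passage of two joined aromatic rings through one plane.

I fix the frame before reading any energy.

Barriers are gas-phase electronic energies above the starting form.

Structures and energies are those of the neural network potential OrbMol v2, which imitates ωB97M-V/def2-TZVPD; each barrier comes from one starting conformer only.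

In each case one way over the top was computed, and others may exist.

I take compound P first. Start and end of compound P differ by 0.0 kcal/mol and count as level. Next I follow the route. Going through the plane brings C8 of compound P past N9 and C7 past C5. At the top the twist about C2-C3 of compound P comes to 5°; it is about 70° at the outset and about 70° at the finish. The dihedral angle C8-C2-C3-C5 of compound P measures -175° at the top. I check the pivot. C2-C3 of compound P moves from 1.49 Å through 1.51 Å at the top to 1.49 Å. The angle C2-C3-C5 of compound P is 121° at the outset, 126° at the top and 121° at the finish. I turn to the chlorine flank. The nearest approach on that side of compound P is Cl6···N9 at 2.79 Å. Then I turn to the hydrogen flank. H7···H1 of compound P at 1.81 Å is the closest contact on its side at the top. I write down a climb of 14.6 kcal/mol to the saddle point for compound P.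

I repeat the same steps for compound Q. Start and end of compound Q differ by 0.1 kcal/mol and count as level. I trace its path. Going through the plane brings C13 of compound Q past N11 and C10 past C16. The twist of one ring against the other of compound Q moves from about 55° through 0° at the top to about 55°. The torsion C13-C15-C14-C16 of compound Q measures 180° at the top. I look at the joining bond. C15-C14 of compound Q is 1.47 Å at all three points. The angle C10-C15-C14 of compound Q reads 120° at the top, against 119° at the outset and 119° at the finish. Chlorine faces nitrogen again. At the top Cl18···N11 of compound Q is down to 2.90 Å. Hydrogen meets hydrogen opposite. H10···H17 of compound Q at 1.74 Å is the closest contact on its side at the top. My notes now gain a saddle point 5.7 kcal/mol above the start for compound Q.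

I set the barriers side by side. Which barrier stands higher? Compound P has the higher barrier, 8.9 kcal/mol above that of compound Q.

These are different molecules, so a gap between them need not come from the axis or ring alone.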